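`O=[C:3]1[CH2:5][CH2:7][C@@H:6]1c1ccccn1`

You have to break C5-C7 and C6-C3, and the labels for both stand in the reaction as drawn: `O=[C:3]1[CH2:5][CH2:7][C@@H:6]1c1ccccn1>>O=[C:3]=[CH2:5].c1ccc([CH:6]=[CH2:7])nc1`. As drawn, from left to right, this step is a [2+2] cycloreversion of a cyclobutanone to a ketene and an alkene. What do you have on the left? One molecule, `O=[C:3]1[CH2:5][CH2:7][C@@H:6]1c1ccccn1`, whose four-membered ring is made of the carbons C3, C5, C7 and C6, with a carbonyl oxygen on C3. And on the right? Two molecules, the ketene `[CH2:5]=[C:3]=O` and the alkene `[CH2:7]=[CH:6]c1ccccn1`. Which atoms end up where? The ketene holds C3, C5 and the oxygen; the alkene holds C6 and C7. Now take the bonds by their labels. C5-C7 breaks: it joins the two methylene carbons of the ring. C6-C3 breaks: it joins the carbonyl carbon to the ring carbon with the substituent. Does any pair of atoms that stood apart on the left become bonded on the right? No, each new double bond grows out of a single bond already in the ring. C5-C3 rises to a double bond, which gives C3 two double bonds, one to oxygen and one to C5. C7-C6 rises to a double bond. And what sits on C6? A pyridine ring, joined through the carbon next to the ring nitrogen. C6 is a stereocentre in the cyclobutanone as drawn, and the alkene as drawn has none.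

For both reaction energies the reactant side's energy is taken off the product side's: a difference between the separate, relaxed molecules of the two sides; energies, geometries and harmonic frequencies alike come from B3LYP-D3(BJ)/def2-SVP, gas phase; the class is one in which one molecule becomes two. The correction of this step is -4.5 kcal/mol: its reaction energy is 25.2 kcal/mol in electronic energy and 20.7 kcal/mol with zero-point energy. Every vibration keeps some energy even at absolute zero, its zero-point energy; where one molecule splits, some of its vibrations turn into translation and rotation of the two parts, which takes from the product side's zero-point energy. Leaving the class aside and counting all 8,144 computed steps in which one molecule becomes two, none larger than 24 non-hydrogen atoms, the middle one of the corrections is -3.8 kcal/mol; four in five stay between -5.0 kcal/mol and -2.4 kcal/mol; for any such step of a class not counted here: take 3.8 kcal/mol off its electronic reaction energy; margin 1.4 kcal/mol. In this one class 53 steps are counted: median correction -4.6 kcal/mol, four fifths of them between -5.0 kcal/mol and -4.4 kcal/mol; this step's own correction lies inside that range. On a further step of the class the estimate of the reaction energy with zero-point energy is its electronic reaction energy less 4.6 kcal/mol, give or take 0.4 kcal/mol, as far as that range reaches from the median; the margins told here describe the correction's spread, not the reaction energy's accuracy. Here the rule by the count of molecules yields 21.4 kcal/mol and the calculation 20.7 kcal/mol: a gap of 0.7 kcal/mol, inside that rule's margin of 1.4 kcal/mol. The class's rule on this step: 25.2 kcal/mol less 4.6 kcal/mol gives 20.6 kcal/mol, 0.1 kcal/mol from the computed 20.7 kcal/mol, inside the class's margin of 0.4 kcal/mol; here the class's rule comes nearer.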